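Bonds first: look at `Br[C:4]([CH:2]=[CH2:7])=[CH2:9].C1CC1[CH:6]=[O:1]>>Br[C:4]1=[CH:2][CH2:7][O:1][C@@H:6](C2CC2)[CH2:9]1` and you see that C9-C6 and C7-O1 have to be made. The step drawn here, read from left to right, is a hetero-Diels-Alder reaction of a diene with a heterodienophile. And what has to be broken? Here the answer lies in bond order: three double bonds become single bonds.

Take the molecules in turn. The diene is `Br[C:4]([CH:2]=[CH2:7])=[CH2:9]`, a chain of four carbons: C9, C4, C2 and C7. Both ends, C9 and C7, are methylene carbons, and each is doubly bonded to its neighbour. C4 carries the bromine, C2 carries a hydrogen, and a single bond joins these two inner carbons. What about the other partner? It is `C1CC1[CH:6]=[O:1]`, an aldehyde. C6 bears one hydrogen and a cyclopropyl group, and it is doubly bonded to O1.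

Now follow the electrons of the drawing, bond by bond. C9-C4 drops to a single bond, C2-C7 drops to a single bond, and C6-O1 drops to a single bond. C4-C2 rises to a double bond. Which ends meet? The methylene carbon C9, beside the bromine-bearing carbon, joins the aldehyde carbon C6, and the other methylene carbon, C7, joins the oxygen O1.

What is new in `Br[C:4]1=[CH:2][CH2:7][O:1][C@@H:6](C2CC2)[CH2:9]1`? A six-membered ring with one oxygen in it, closed by the two new bonds. C4 keeps its bromine and now stands in the ring's one double bond, O1 links C6 and C7, and C6 bears a hydrogen, the cyclopropyl group, O1 and C9, which makes it a stereocentre as drawn. And the saddle point? There the six reacting atoms form a ring, and its shape is endo.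

Electronic energies in the gas phase, barriers from the separated molecules; both levels on geometries from B3LYP-D3(BJ)/def2-SVP. At B3LYP/def2-SVP this step's barrier is 30.5 kcal/mol, at B3LYP-D3(BJ)/def2-SVP 22.3 kcal/mol: a move by -8.2 kcal/mol. The 638 steps of its class computed alike show -7.2 kcal/mol in the median for that change, eight of ten between -8.9 kcal/mol and -6.0 kcal/mol: this step lies inside that span. What to allow for on a next step of this class computed alike: 1.7 kcal/mol around the barrier at B3LYP/def2-SVP with the class's median added, as in eight of ten or more of these steps. For this step too the sum came within the allowance: 23.3 kcal/mol, 1.0 kcal/mol from its barrier at B3LYP-D3(BJ)/def2-SVP.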